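The forecaster was given the two structures, the bonds that change, the level, the medium and the question; it was given no number of the calculation. The reaction as drawn is `C[C:7](=[O:3])/[CH:9]=[CH:1]\[O:5][C:8](=O)c1ccccc1>>C/[C:7]([O:3][C:8](=O)c1ccccc1)=[CH:9]/[CH:1]=[O:5]`. The step drawn here, read from left to right, is a 1,5-shift of an acyl group between the two oxygens of an enol ester of a 1,3-dicarbonyl compound. On the left, the benzoyl carbon C8 is bonded to the enol oxygen O5, and O5 is attached to C1. C1 is doubly bonded to C9, C9 is singly bonded to C7, and C7 carries the methyl group and the ketone oxygen O3. On the right, C8 is bonded to O3, and O5 is the oxygen of an aldehyde at C1. One bond forms, O3-C8, and one breaks, O5-C8. The chain between the oxygens changes in the drawing as well: C7-C9 rises to a double bond, C9-C1 drops to a single bond, C1-O5 rises to a double bond and O3-C7 drops to a single bond.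

The forecaster reasoned that C8 would leave O5 and reach O3 in one concerted event. The forecaster pictured the acyl carbon passing through a roughly tetrahedral arrangement with partial bonds to both oxygens. The forecaster thought that the conjugated chain would hold both oxygens in one plane and would carry the reorganisation of the pi bonds. It reasoned that the two ends of the migration were alike in kind, with each oxygen attached to a trigonal carbon. The two partial bonds should therefore be close to symmetric, and the transition state should be central. Each partial carbon-oxygen bond should be stretched at that point, and neither should stand out from the other. The forecaster reasoned that orbital overlap across the closed array of atoms would be good. The barrier should therefore lie above a simple conformational change and below a four-centre shift.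

The path has a single stage. Its transition state has a single imaginary frequency of 405i cm-1. The motion in this mode is shared between the two bonds at C8: O3-C8 makes up 46% of the stretching of the two forming and breaking bonds in the imaginary mode, and O5-C8 makes up 54% of the stretching of the two forming and breaking bonds in the imaginary mode.

The lengths of these two bonds are the next question. The breaking bond has an O5-C8 distance of 1.39 Å at the reactant end of the path. Next comes an O5-C8 distance of 1.76 Å at the transition state. The forecast of 1.92 Å for O5-C8 is 0.16 Å longer than the calculated value. The forming bond has an O3-C8 distance of 1.38 Å at the product end of the path. The optimised structure of the crossing point gives an O3-C8 distance of 1.77 Å at the transition state. The forecast of 1.95 Å for O3-C8 is 0.18 Å longer than the calculated value.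

By bond order is meant the Wiberg bond order in the IAO basis, by charge the IAO charge, at B3LYP-D3(BJ)/def2-SVP. The two bonds at the acyl carbon show an O3-C8 bond order of 0.46 at the transition state and an O5-C8 bond order of 0.46. The carbon-carbon bonds of the chain show a C7-C9 bond order of 1.33 and a C9-C1 bond order of 1.40. The carbon-oxygen bonds at its ends show a C1-O5 bond order of 1.44 and an O3-C7 bond order of 1.42.

The charges come in pairs. The leaving end has O5 with a charge of -0.32 e at the reactant end of the path beside O5 with a charge of -0.37 e at the transition state. The receiving end has O3 with a charge of -0.42 e at the reactant end of the path beside O3 with a charge of -0.39 e at the transition state. The acyl carbon stands as C8 with a charge of 0.52 e at the reactant end of the path beside C8 with a charge of 0.53 e at the transition state.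

How far has each bond come? O3-C8 has covered 46% of the way to its product bond order, and O5-C8 has covered 53% of the way to its product bond order. On average the two forming and breaking bonds stand at 50% of their change in bond order, with a synchronicity of 0.93 at the transition state. The blind forecast that the transition state would be central holds: this is a central transition state.

The energy remains. What follows is electronic energy at ωB97M-V/def2-TZVP on geometries from B3LYP-D3(BJ)/def2-SVP in the gas phase wherever nothing else is named, with each barrier counted from the reactant at its lowest located minimum. The calculation places a 3.1 kcal/mol reaction energy in electronic energy between the separate, relaxed molecules of the two sides at ωB97M-V/def2-TZVP//B3LYP-D3(BJ)/def2-SVP in the gas phase on this step. The height of the crossing is a barrier in electronic energy above the reactant at its lowest located minimum at ωB97M-V/def2-TZVP//B3LYP-D3(BJ)/def2-SVP in the gas phase that comes to 20.8 kcal/mol. The blind forecast of 25.0 kcal/mol for the barrier in electronic energy above the reactant at its lowest located minimum at ωB97M-V/def2-TZVP//B3LYP-D3(BJ)/def2-SVP in the gas phase lies 4.2 kcal/mol over the calculated value.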